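In the reaction `C/[N+:3]([CH2-:6])=[CH:1]\C#N.CC(=O)O[CH:2]=[CH2:5]>>CC(=O)O[C@@H:2]1[CH2:6][N:3](C)[C@H:1](C#N)[CH2:5]1`, a cyano group sits on C1 of the ylide and an acetoxy group sits on C2 of the alkene. The step drawn here, read from left to right, is a 1,3-dipolar cycloaddition of an azomethine ylide to an alkene.

The ylide `C/[N+:3]([CH2-:6])=[CH:1]\C#N` is a chain of three reacting atoms, C1, N3 and C6, with nitrogen at its centre. N3 carries a formal positive charge and a methyl group, and it is doubly bonded to C1. C6 is a methylene carbon with a formal negative charge, singly bonded to N3. C1 bears one hydrogen beside the cyano group, and the double bond is drawn with the cyano group on the same side as the methyl group on N3. The alkene `CC(=O)O[CH:2]=[CH2:5]` is vinyl acetate: C2 bears one hydrogen and the oxygen of the acetate, and C5 is an unsubstituted methylene end.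

Two bonds form, C1-C5 and C6-C2. The carbon bearing the cyano group thus bonds to the methylene end of the alkene, and the methylene carbon of the ylide bonds to the carbon bearing the acetoxy group. C5-C2 and C1-N3 each drop to a single bond. The transition state of this step has the endo shape. The product `CC(=O)O[C@H:2]1[CH2:5][C@@H:1](C#N)[N:3](C)[CH2:6]1` contains a new five-membered ring of C2, C6, N3, C1 and C5, and it carries no formal charge. In this ring N3 is a neutral amine nitrogen bearing the methyl group, while C1 and C2 are stereocentres as drawn, each with its substituent and one hydrogen.

Both barriers are electronic energies in the gas phase, counted from the complex of the two partners, on geometries from B3LYP-D3(BJ)/def2-SVP. From the separated molecules this step's barrier at B3LYP/def2-SVP reads 7.3 kcal/mol; they first bind to a complex 0.1 kcal/mol below them, and from that complex the barriers here are counted. Keep basis-set superposition in mind: with a double-zeta basis, partners that sit close use each other's basis functions, so the complex and the saddle point both come out a few kcal/mol too low relative to the separated molecules. The barrier of this step: 7.4 kcal/mol at B3LYP/def2-SVP; 5.8 kcal/mol at B3LYP-D3(BJ)/def2-SVP; the move, -1.6 kcal/mol. Of its class 308 steps are computed alike: for them that move has a median of -2.1 kcal/mol, and eight of ten lie between -3.2 kcal/mol and -1.3 kcal/mol: this step lies inside that span. What to allow for on a next step of this class computed alike: 1.1 kcal/mol around the barrier at B3LYP/def2-SVP with the class's median added, as in eight of ten or more of these steps. For this step the sum is 5.3 kcal/mol and the barrier at B3LYP-D3(BJ)/def2-SVP 5.8 kcal/mol: 0.5 kcal/mol apart, within the allowance; without the median added the miss is 1.6 kcal/mol; this step is itself among the 308 steps counted.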